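The reaction as drawn is `C=CC[N+:1](=[CH2:6])[O-:9].CCO[C:4](C)=[CH2:5]>>C=CC[N:1]1[CH2:6][C@@:4](C)(OCC)[CH2:5][O:9]1`.

Start with the left-hand partner. N1 carries a formal positive charge and three substituents: O9, which carries the formal negative charge; the methylene carbon C6, joined to N1 by a double bond; and an allyl group, whose own carbon-carbon double bond is drawn unchanged on the right. The other partner is an alkene with two unlike ends. C4 bears a methyl group and an ethoxy group, while C5 is a bare methylene end with two hydrogens.

As drawn, from left to right, this step is a 1,3-dipolar cycloaddition of a nitrone to an alkene.

Each partner thus offers two reacting atoms: C6 and O9 on one side, C4 and C5 on the other. Reading across the arrow, C6 bonds to the substituted carbon C4, and O9 bonds to the methylene end C5. So C6-C4 forms and O9-C5 forms. C6-N1 drops to a single bond, and C4-C5 drops to a single bond. The drawn product has a ring of five atoms, running N1, C6, C4, C5, O9 and closed by N1-O9. In that ring C4 holds both the methyl and the ethoxy group, and N1 keeps the allyl group. The formal charges on N1 and O9 are gone on the right. The transition state calculated here is the exo one, with the methyl group as the reference group on the alkene.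

Two conventions hold from here on. Unless the sentence names something else, read every energy as electronic energy at B3LYP-D3(BJ)/def2-SVP in the gas phase and every barrier as measured from the complex of the two partners. By bond order is meant the Wiberg bond order in the IAO basis.

How high is the barrier on this path? The calculation gives a 21.9 kcal/mol barrier in electronic energy above the complex of the two partners at B3LYP-D3(BJ)/def2-SVP in the gas phase. Beside it stands a 25.3 kcal/mol barrier in electronic energy above the complex of the two partners at ωB97M-V/def2-TZVP//B3LYP-D3(BJ)/def2-SVP in the gas phase.

Where along the path does the transition state lie? The transition state is reached at 51% of the stretch of the path in which the bonds change.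

How far have the bond changes come at that point? Judged by how far the bond changes have come at the transition state, 42% on average (under 40% early, over 60% late), the transition state is central; the per cent of the stretch says where it lies on the way, which is another measure. Along the path the bonds change in one stage.

What lengths and bond orders do C6-C4 and O9-C5 have at the transition state? The point at 51% of the stretch of the path in which the bonds change has an electronic energy at B3LYP-D3(BJ)/def2-SVP in the gas phase of 21.9 kcal/mol above the complex of the two partners, with 2.09 Å for C6-C4 (bond order 0.43), 2.12 Å for O9-C5 (0.37).

And what do C6-C4 and O9-C5 look like on the far side of the barrier? The point at 96% of that stretch has an energy of -5.9 kcal/mol, with 1.60 Å for C6-C4 (bond order 0.92), 1.63 Å for O9-C5 (0.86). From the point at 96% of that stretch the energy has 9.3 kcal/mol yet to fall to the minimum at the product end of the path. For the step as drawn, the calculation finds a reaction energy that comes to -15.2 kcal/mol in electronic energy between the minima at the two ends of the path at B3LYP-D3(BJ)/def2-SVP in the gas phase.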